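Let us put the step on the board: `O=C(/[CH:5]=[CH:8]/c1ccc(o1)[N+](=O)[O-])NCc1ccc(cc1)Cl.[cH:6]1o[cH:7][cH:9][cH:4]1>>O=[N+](c1ccc([C@@H:8]2[C@@H:5](C(=O)NCc3ccc(cc3)Cl)[C@H:6]3O[C@@H:7]2[CH:9]=[CH:4]3)o1)[O-]`.

The forecaster thought that the furan should be a poor partner because it would give up the stabilisation of its ring. The forecaster reasoned that this loss should push the barrier up. The forecaster judged that the alkene should be activated at both ends. It expected the amide group on C5 to be a modest acceptor and the nitrofuryl ring on C8 to be a strong one. The forecaster argued that no entropy penalty should apply to an electronic energy counted from separated molecules. It expected dispersion attraction between the furan and the extended substrate to bring the barrier down. The forecaster thought that charge transfer in the gas phase should be helped by the strong acceptor. The forecaster reasoned that the nitrofuryl activation should take some height off the barrier. It expected the loss of the ring's stabilisation and the substitution at both alkene carbons to keep the barrier from falling very low.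

The forecaster assumed that the nitrofuryl group should control the polarisation of the alkene. It reasoned that the conjugated nitro group could take up electron density flowing from the furan, and that this density would be best accommodated at C8. The forecaster concluded that C5 should be the more electrophilic alkene carbon despite carrying the amide. It expected the attack of C6 on C5 to run ahead, with C5-C6 clearly shorter than C8-C7 at the saddle.

The drawing shows a Diels-Alder reaction. The neural network potential OrbMol v2 supplied energies and structures. The potential approximates ωB97M-V/def2-TZVPD. Energies and geometries both carry a correction from a small network trained on like steps at the potential's target DFT level. For what follows, gas-phase electronic energy is meant, measured from the isolated molecules.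

We begin with the height of the step. The computation finds a barrier of 19.1 kcal/mol. The blind forecast of 15.0 kcal/mol for the barrier lies 4.1 kcal/mol under the calculated value. Beside it we set an energy change of -10.1 kcal/mol between the separated, relaxed molecules of the two sides. A single initial conformer stands behind the barrier.

Now the bonds, as the drawn structures have them: C8-C7 and C5-C6 form, C5-C8 becomes a single bond, C9-C4 rises to a double bond, and C7-C9 and C4-C6 drop to single bonds. Bond orders (Wiberg) and charges were taken from GFN2-xTB. The alkene bond shows a C5-C8 bond order of 1.38 at the saddle. The furan ring answers with a C7-C9 bond order of 1.30, a C9-C4 bond order of 1.57 and a C4-C6 bond order of 1.28. The forming bonds carry a C8-C7 bond order of 0.34 and a C5-C6 bond order of 0.39.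

We turn to the distances, and we write the product on the board for reference. The optimised structure has C8-C7 measuring 1.57 Å at the path's product end and C5-C6 at 1.57 Å in the path's last minimum. Back at the saddle point, the computed geometry has C8-C7 of length 2.13 Å in the transition state. The guess of 2.45 Å for C8-C7 is 0.32 Å longer than the calculated value. Its partner shows C5-C6 of length 2.08 Å in the transition structure. The guess of 2.05 Å for C5-C6 is 0.03 Å shorter than the calculated value.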